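How far has the breaking bond stretched at the saddle point of this step, and how high is the climb to it? The reaction as drawn is `C[Si](C)(C)C[C@:1]1(C)[CH:9]=[CH:8][O:4]1>>C[Si](C)(C)C/[C:1](C)=[CH:9]/[CH:8]=[O:4]`. The step drawn here, read from left to right, is a four-electron ring opening of a 2H-oxete. The ring of the reactant holds four atoms: one oxygen, two doubly bonded carbons and one saturated carbon. The saturated carbon, C1, carries a methyl group and a trimethylsilylmethyl group. One bond breaks, O4-C1, and no new bond appears between atoms that were unconnected. O4-C8 rises to a double bond, C9-C1 rises to a double bond, and C8-C9 drops to a single bond.

Three questions are open. What is the length of O4-C1 at the saddle point? How far have the four bonds changed there? Does charge collect on O4? By bond order is meant the Wiberg bond order in the IAO basis, by charge the IAO charge, at B3LYP-D3(BJ)/def2-SVP. The optimised reactant has an O4-C1 distance of 1.51 Å at the reactant end of the path, and the saddle point has an O4-C1 distance of 2.06 Å at the transition state. The breaking bond shows an O4-C1 bond order of 0.41, and O4-C1 has made 57% of its change in bond order. The other three bonds show an O4-C8 bond order of 1.31, a C9-C1 bond order of 1.11 and a C8-C9 bond order of 1.60. This is a central transition state, and the path runs in one stage.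

On the oxygen, the calculation places -0.40 e on O4 at the reactant end of the path and -0.51 e on O4 at the transition state. The other end of the breaking bond carries 0.26 e on C1 at the reactant end of the path and 0.27 e on C1 at the transition state.

How high is the climb? Energies are given in electronic energy at ωB97M-V/def2-TZVP//B3LYP-D3(BJ)/def2-SVP in the gas phase, unless something else is named, and a barrier is counted from the minimum at the reactant end of the path. The climb comes out as a barrier in electronic energy above the minimum at the reactant end of the path at ωB97M-V/def2-TZVP//B3LYP-D3(BJ)/def2-SVP in the gas phase that comes to 18.2 kcal/mol. What does a continuum medium do to the barrier? Going from the gas phase to the SMD (solvation model based on density) continuum model of acetonitrile at B3LYP-D3(BJ)/def2-SVP, in electronic energy, lowers the barrier, counted from the reactant at its lowest located minimum, by 1.8 kcal/mol. For the second medium, going from the gas phase to the SMD (solvation model based on density) continuum model of toluene at B3LYP-D3(BJ)/def2-SVP, in electronic energy, moves the barrier, counted from the reactant at its lowest located minimum, by 0.8 kcal/mol, which counts as about the same. Where does the step end? It ends with a -24.5 kcal/mol reaction energy in electronic energy between the minima at the two ends of the path at ωB97M-V/def2-TZVP//B3LYP-D3(BJ)/def2-SVP in the gas phase.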